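`CC[C@@H:8]([CH:3]=[CH2:5])[S:9][C:1]#[N:7]`

Notes on the sulfur-to-nitrogen shift. C8 carries the ethyl group, a hydrogen, the sulfur S9 and the alkene carbon C3. S9 also carries the cyano carbon C1, N7 is the nitrogen of that cyano group, and C5 is the methylene end of the alkene.

The step as drawn: `CC[C@@H:8]([CH:3]=[CH2:5])[S:9][C:1]#[N:7]>>CC/[CH:8]=[CH:3]/[CH2:5][N:7]=[C:1]=[S:9]`

As drawn, from left to right, this step is a [3,3]-sigmatropic rearrangement of an allylic cyanate or thiocyanate to an isocyanate or isothiocyanate.

N7-C5 forms and S9-C8 breaks. C3-C5 drops to a single bond, C1-N7 drops to a double bond, C8-C3 rises to a double bond, and C1-S9 rises to a double bond. At the transition state the reacting atoms form a ring of six atoms.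

The forecaster reasoned that the carbon-sulfur bond would be long, weak and easily stretched. The forecaster reasoned that partial positive character at C8 would be stabilized by the ethyl group and the adjacent alkene. The nitrogen lone pair should reach C5 without much disruption of the triple bond. The forecaster expected these features to keep the barrier down.

For the energy of the whole step, the forecaster argued that the new carbon-nitrogen bond would be stronger than the carbon-sulfur bond and that the cumulated heteroallene would be a stable arrangement. An internal trans alkene in place of a terminal one should add further stabilization.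

Now the height of the climb. What follows is electronic energy at ωB97M-V/def2-TZVP on geometries from B3LYP-D3(BJ)/def2-SVP in the gas phase, with each barrier counted from the reactant at its lowest located minimum, wherever nothing else is named. For this saddle point the calculation gives a barrier of 25.2 kcal/mol at ωB97M-V/def2-TZVP//B3LYP-D3(BJ)/def2-SVP in the gas phase, in electronic energy, above the reactant at its lowest located minimum. On the height itself, the blind forecast of 25.0 kcal/mol for the barrier in electronic energy above the reactant at its lowest located minimum at ωB97M-V/def2-TZVP//B3LYP-D3(BJ)/def2-SVP in the gas phase came out 0.2 kcal/mol too low, which counts as a hit.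

Next, the kinds of energy. With zero-point energy the computed value is a barrier of 25.0 kcal/mol at ωB97M-V/def2-TZVP//B3LYP-D3(BJ)/def2-SVP in the gas phase, in electronic energy with zero-point energy, above the reactant at its lowest located minimum. Enthalpy brings a barrier of 24.5 kcal/mol at ωB97M-V/def2-TZVP//B3LYP-D3(BJ)/def2-SVP in the gas phase, in enthalpy, above the reactant at its lowest located minimum. The free energy entry is a barrier of 25.8 kcal/mol at ωB97M-V/def2-TZVP//B3LYP-D3(BJ)/def2-SVP in the gas phase, in free energy (harmonic, 1 atm), above the reactant at its lowest located minimum. The treatment of low modes gives a barrier of 25.5 kcal/mol at ωB97M-V/def2-TZVP//B3LYP-D3(BJ)/def2-SVP in the gas phase, in free energy (low modes after Grimme, 1 atm), above the reactant at its lowest located minimum.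

For dissolved species, the standard state of a free energy is the fixed reference concentration at which each species is counted. Changing to that reference gives a barrier of 25.8 kcal/mol at ωB97M-V/def2-TZVP//B3LYP-D3(BJ)/def2-SVP in the gas phase, in free energy (harmonic, 1 M), above the reactant at its lowest located minimum. The low-mode version of the same reference gives a barrier of 25.5 kcal/mol at ωB97M-V/def2-TZVP//B3LYP-D3(BJ)/def2-SVP in the gas phase, in free energy (low modes after Grimme, 1 M), above the reactant at its lowest located minimum.

Now the levels of theory, on unchanged structures. Keeping the structures of the saddle point and of the minima on both sides as B3LYP-D3(BJ)/def2-SVP gave them, the barrier in electronic energy above the reactant at its lowest located minimum in the gas phase is 16.9 kcal/mol at B3LYP-D3(BJ)/def2-SVP, 15.4 kcal/mol at B3LYP-D3(BJ)/6-31G(d), 20.6 kcal/mol at PBE0-D3(BJ)/def2-TZVP, 24.7 kcal/mol at ωB97X-D/def2-TZVP and 25.2 kcal/mol at ωB97M-V/def2-TZVP. Set against the geometry's own level, going from B3LYP-D3(BJ)/def2-SVP to B3LYP-D3(BJ)/6-31G(d)//B3LYP-D3(BJ)/def2-SVP, in electronic energy in the gas phase, lowers the barrier, counted from the reactant at its lowest located minimum, by 1.5 kcal/mol. On the same comparison, going from B3LYP-D3(BJ)/def2-SVP to PBE0-D3(BJ)/def2-TZVP//B3LYP-D3(BJ)/def2-SVP, in electronic energy in the gas phase, raises the barrier, counted from the reactant at its lowest located minimum, by 3.7 kcal/mol. Likewise, going from B3LYP-D3(BJ)/def2-SVP to ωB97X-D/def2-TZVP//B3LYP-D3(BJ)/def2-SVP, in electronic energy in the gas phase, raises the barrier, counted from the reactant at its lowest located minimum, by 7.8 kcal/mol.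

Last, where the step leads. The path gives a -3.9 kcal/mol reaction energy at ωB97M-V/def2-TZVP//B3LYP-D3(BJ)/def2-SVP in the gas phase, in electronic energy, between the minima at the two ends of the path. The geometry's level gives a -11.9 kcal/mol reaction energy at B3LYP-D3(BJ)/def2-SVP in the gas phase, in electronic energy, between the minima at the two ends of the path. Reactant and product give a -4.6 kcal/mol reaction energy at ωB97M-V/def2-TZVP//B3LYP-D3(BJ)/def2-SVP in the gas phase, in electronic energy, between the reactant and the product, each at its lowest located minimum. The blind forecast of -7.0 kcal/mol for the reaction energy in electronic energy between the reactant and the product, each at its lowest located minimum at ωB97M-V/def2-TZVP//B3LYP-D3(BJ)/def2-SVP in the gas phase came out 2.4 kcal/mol too low.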